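`OC(C1C(=O)/C(NC=1C)=C\c1[c:3]([CH3:10])[n:8]([c:2]([CH3:11])c1)-[c:9]1[c:1](ccc[cH:5]1)[C:4]([F:6])(F)F)=O`

A benzene ring sits on the nitrogen of a pyrrole ring through the single bond N8-C9, and the pyrrole ring reaches, through a methine bridge from the carbon beside C3, to a pyrrolone ring whose nitrogen carries a hydrogen and whose carbons carry a ketone, a carboxylic acid group and a methyl group. The drawing reads `OC(C1C(=O)/C(NC=1C)=C\c1[c:3]([CH3:10])[n:8]([c:2]([CH3:11])c1)-[c:9]1[c:1](ccc[cH:5]1)[C:4]([F:6])(F)F)=O`. The origin of both energies and geometries is a neural network potential, OrbMol v2. The moving part is the axis N8-C9, with the benzene ring as the turning partner, while the bridge and the pyrrolone ring lie on the far side of the pyrrole ring from N8. What happens here is a turn around the bond linking two aromatic rings, through the flat form. Of the four atoms beside the axis, C1 bears a trifluoromethyl group, C5 bears a hydrogen, C2 bears a methyl group and C3 bears a methyl group. The drawing leaves several matters open. Which atoms meet as the benzene ring goes through? How far do the ring planes turn toward each other? Which contacts form at each edge at the top? Does the axis itself stretch, and does the benzene ring bend at C9? Does the trifluoromethyl group stay still during the passage? What does the passage cost, and how do start and end compare? Going through the plane brings C2 past C5 and C3 past C1. The angle between the two ring planes goes from about 85° at the outset to 17° at the top and to about 85° at the finish. At the top the torsion C2-N8-C9-C1 comes to 170°. Here H11 belongs to the methyl group on C2, H5 sits on C5, H10 belongs to the methyl group on C3, and F6 belongs to the trifluoromethyl group on C1. On the edge where C2 faces C5, the closest contact at the top is H11···H5 at 1.91 Å. Where C3 passes C1, H10···F6 closes to 2.10 Å at the top. N8-C9 measures 1.43 Å at the top, against 1.42 Å at the outset and 1.42 Å at the finish. The angle N8-C9-C5 goes from 119° through 115° at the top to 119°. The group joined through C1-C4 turns as well. The potential approximates ωB97M-V/def2-TZVPD. The energies now follow, taken along this path from the outset to the finish. Barriers count from the first minimum, as gas-phase electronic energy. The passage takes a barrier of 38.4 kcal/mol. The path started from a single initial conformer. The end lies at 0.0 kcal/mol against the start, which counts as level. The passage with C2 facing C1 was not computed.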